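Let us begin with what the forecaster could see, and what it could not. It had the structures, the bonds that change and the question, and it had no number from any calculation. You see the same thing here: `N([C@H](c1ncccc1)c1ccc2c(nccc2)c1O)([C:6]([O:7][C:4](C)([CH3:8])C)=[O:2])c1cccc(c1)C>>c1([C@@H](N(c2cccc(C)c2)[C:6](=[O:7])[OH:2])c2ccc3cccnc3c2O)ncccc1.[C:4](=[CH2:8])(C)C`

The reaction is a loss of isobutene from a tert-butyl carbamate.

What can you read off the drawing? O7 joins C6 to C4, and C4 is bonded to C8 and to two further methyl carbons. H8 is on C8, and O2 is the carbonyl oxygen on C6. O2-H8 forms, while O7-C4 and C8-H8 break. C6-O2 falls to a single bond, and both C6-O7 and C4-C8 rise to double bonds.

What did the forecaster make of this? The forecaster pictured O2 taking H8 from the methyl group with O7-C4 breaking in the same act. It reasoned that tertiary C4 would carry positive charge well, and that the departing carbamate fragment would take up the negative charge. It expected O7-C4 to stretch beyond what a primary ethyl ester would show. The forecaster argued that the nitrogen lone pair would make O2 a good base, and that the cationic centre next door would acidify H8. The proton should stand somewhat past the midpoint. How high should the barrier be? The forecaster reasoned that the nitrogen donor would lower it a little relative to tert-butyl acetate. It thought that sharing the lone pair with the aryl ring would temper this effect. It judged that such eliminations would need high temperatures.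

Now to the calculation. A neural network potential named OrbMol v2 produced energies and coordinates. The potential aims to copy ωB97M-V in def2-TZVPD. Electronic energies were corrected by a small network trained on similar steps at the potential's target DFT level. Note that the zero is the path's first minimum, with gas-phase electronic energy.

Take the energies. For the step as drawn you have a reaction energy of 10.3 kcal/mol between the two end minima, with the products together as one complex. How high is the barrier? The computation shows a barrier of 41.0 kcal/mol. The blind guess of 38.0 kcal/mol for the barrier came out 3.0 kcal/mol too low. One initial conformer stands behind the barrier.

Now the geometry. Begin with the methyl carbon and its hydrogen. The optimised structures have C8-H8 of length 1.09 Å at the reactant end and a C8-H8 distance of 1.26 Å in the transition structure. You need one convention here: Wiberg bond orders were computed with GFN2-xTB. That same bond carries a bond order of 0.53 for C8-H8 at the saddle point. Among the bonds between heavy atoms you find a bond order of 1.34 for C6-O2, a bond order of 1.40 for C6-O7 and a bond order of 1.36 for C4-C8.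

What of O7-C4? It carries a bond order of 0.23 for O7-C4. Its length comes to an O7-C4 distance of 1.46 Å in the path's first minimum and an O7-C4 distance of 2.15 Å in the transition state. The forecast of 2.35 Å for O7-C4 came out 0.20 Å too long.

And O2-H8, the bond that forms? It carries a bond order of 0.29 for O2-H8. Set side by side, you have O2-H8 at 0.97 Å at the product end of the path and an O2-H8 distance of 1.39 Å in the transition state. The guess of 1.30 Å for O2-H8 proved 0.09 Å too short. By both the distances and the bond orders, the proton stands short of the midpoint, not past it as the forecaster expected. Electronic energies contain no zero-point energy, and a hydrogen moves in this step.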